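`C[C:6](C(N)[C:7](O)=[O:5])([NH2:2])[CH3:8]`

Six reacting atoms form the ring at the saddle point in which the bonds of this step change: C6, N2, H2, O5, C7 and C8. The reaction as drawn is `C[C:6](C(N)[C:7](O)=[O:5])([NH2:2])[CH3:8]>>[H]/[N:2]=[C:6](\C)C(N)[C:7](O)([OH:5])[CH3:8]`. A class here gathers steps in which the same bonds change; in this step a carbon-carbon bond forms, a hydrogen-oxygen bond forms, a carbon-carbon bond breaks, a hydrogen-nitrogen bond breaks, a carbon-nitrogen single bond becomes a double bond and a carbon-oxygen double bond becomes a single bond; its fellow members are steps that start from one molecule, from a public data set, recomputed here. Of a structure only the changing bonds, and which of them have an atom in common, decide on membership; 10 non-hydrogen atoms is the largest member's size.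

What is the starting molecule? In `C[C:6]([CH3:8])([NH2:2])C(N)[C:7](=[O:5])O`, C6 is a saturated carbon with four neighbours: the methyl carbon C8, a second methyl group, the amino nitrogen N2, and a carbon that bears an amino group of its own. This neighbouring carbon is joined to C7, the carbon of a carboxylic acid group, which bears the carbonyl oxygen O5 and a hydroxyl group. N2 carries two hydrogens, and one of them is H2.

Which bonds change between these atoms? N2-H2 breaks and O5-H2 forms: H2 ends on the carbonyl oxygen. C6-C8 breaks and C8-C7 forms: the methyl carbon C8 ends on C7. C6-N2 rises to a double bond, and C7-O5 drops to a single bond.

What is new in the product? New in `[H]/[N:2]=[C:6](\C)C(N)[C:7]([CH3:8])(O)[OH:5]` is a carbon-nitrogen double bond, whose N2 bears one hydrogen and whose C6 bears one methyl group. C7 now bears C8 and two hydroxyl groups.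

Measured from the minimum at the reactant end of the path, the two barriers share one level, B3LYP-D3(BJ)/def2-SVP, which also gave geometries and harmonic frequencies; the gas counts as ideal, 1 atm, 298.15 K; in this class one molecule passes through the saddle point. Three terms lead from the electronic barrier to the free energy of activation: zero-point energy, thermal enthalpy, and minus the temperature times the entropy, each as a change. A correction of -2.8 kcal/mol leads from this step's barrier of 69.4 kcal/mol in electronic energy to 66.6 kcal/mol in free energy. 53 steps counted for the class: a median correction of -2.5 kcal/mol, four in five between -3.8 kcal/mol and -1.2 kcal/mol; this step's correction lies inside that range. To estimate a further step of this class, take 2.5 kcal/mol off its electronic barrier and expect to be within 1.3 kcal/mol, as for at least four in five counted steps. Checked on this step itself: 66.9 kcal/mol from the rule, 66.6 kcal/mol from the calculation, a distance of 0.3 kcal/mol, inside the margin.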